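In `C[C:4](N)([OH:7])[CH:3](O)[CH:9]=[O:5]>>C[C:4](N)=[O:7].O/[CH:3]=[CH:9]\[OH:5]`, O5-H7 forms. O7-H7 breaks, and C4-C3 breaks. In this step, as in every member of its class, a hydrogen-oxygen bond forms, a carbon-carbon bond breaks, a hydrogen-oxygen bond breaks, a carbon-carbon single bond becomes a double bond, a carbon-oxygen single bond becomes a double bond and a carbon-oxygen double bond becomes a single bond; the members are steps that start from one molecule, all from two public data sets and recomputed here. Membership goes by the changing bonds and by which of them share an atom, not by what else the molecule bears; the largest member has 10 non-hydrogen atoms. The reactant `C[C:4](N)([OH:7])[CH:3](O)[CH:9]=[O:5]` is a chain of four carbons: a methyl carbon, C4, C3 and C9. C4 bears the methyl group, an amino group and the hydroxyl group O7-H7. C3 bears a second hydroxyl group and one hydrogen. C9 is an aldehyde carbon, with one hydrogen and its double bond to O5. O7, C4, C3, C9 and O5 form an unbroken chain of five atoms, and H7 passes from one end of it to the other. At the saddle point these five atoms and H7 form a ring of six atoms. Loss of C4-C3 splits the molecule in two. In `C[C:4](N)=[O:7]`, acetamide, C4-O7 rises to a double bond, and C4 bears that oxygen, the methyl group and the amino group. In `O/[CH:3]=[CH:9]\[OH:5]`, an enediol, C3-C9 rises to a double bond, C9-O5 drops to a single bond, and C3 and C9 each bear one hydrogen and one hydroxyl group, the two hydroxyl groups cis as drawn. The geometries come from B3LYP-D3(BJ)/def2-SVP; the barriers, electronic energies in the gas phase, count from the minimum at the reactant end of the path. This step's barrier is 19.4 kcal/mol at B3LYP/def2-SVP and 18.6 kcal/mol at B3LYP-D3(BJ)/def2-SVP: it moves by -0.8 kcal/mol. That move has a median of -0.5 kcal/mol in its class (36 steps computed alike) and runs from -0.8 kcal/mol to 0.0 kcal/mol in eight of ten: this step lies at the lower edge of that span. The class's median move is small, -0.5 kcal/mol, so it is the allowance that counts; for a next step computed alike expect the barrier at B3LYP-D3(BJ)/def2-SVP within 0.5 kcal/mol of its barrier at B3LYP/def2-SVP plus the class's median: in the class itself that held for eight of ten or more of the steps. This step's own barriers, 19.4 kcal/mol at B3LYP/def2-SVP and 18.6 kcal/mol at B3LYP-D3(BJ)/def2-SVP, differ by 0.8 kcal/mol; the class's median added gives a sum of 18.9 kcal/mol, 0.3 kcal/mol away: within the allowance. The 36 steps counted include this step. With the geometries unchanged, a better level, ωB97M-V/def2-TZVP, gives this step a barrier of 26.9 kcal/mol.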